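What sits on the reacting atoms? I read the drawing: `FC(F)[CH2:3][OH:9].N#Cc1ccc(C[CH:4]=[O:2])cc1>>FC(F)[CH:3]=[O:9].N#Cc1ccc(C[CH2:4][OH:2])cc1`. C3 carries H3 and the hydroxyl oxygen O9. Its neighbouring carbon bears two fluorines. C4 is the carbonyl carbon, double-bonded to O2. Its neighbour is a methylene group on a benzene ring, and a cyano group stands opposite that methylene on the ring. The step drawn here, read from left to right, is an uncatalysed transfer of two hydrogens from an alcohol to a carbonyl group. I fix the bonds now. H3-C4 and H9-O2 form. H3-C3 and O9-H9 break. C3-O9 rises to a double bond, and C4-O2 drops to a single bond.

The forecaster reasoned that one cyclic arrangement should carry both hydrogens in a single stage. The forecaster expected the proton H9 to be the easy part and to move ahead of the hydride. The forecaster judged that the hydride transfer would be the hard part because the fluorines should drain electron density from C3. The forecaster argued that a neutral transfer with no metal or base would be costly. It reasoned that two fluorines beside the new carbonyl would be a destabilising pattern, so the step should be uphill. The forecaster concluded that an uphill step with a hard hydride transfer would have a late transition state.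

Now I walk the path from the reactant end. Here the level is B3LYP-D3(BJ)/def2-SVP in the gas phase, energies are told in electronic energy and a barrier is measured from the complex of the two partners, save where something else is named. The charges are IAO charges and the bond orders are of Wiberg's kind, in the IAO basis. How many stages does the path have? The blind forecast that the path would run in one stage holds: the path has a single stage.

I follow H3 and H9, and the point at 4% of the stretch of the path in which the bonds change has an electronic energy at B3LYP-D3(BJ)/def2-SVP in the gas phase of 12.3 kcal/mol above the complex of the two partners, with 1.87 Å for H3-C4 (bond order 0.06), 1.65 Å for H9-O2 (0.10), 1.10 Å for H3-C3 (0.88), 0.98 Å for O9-H9 (0.77).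

Where does the transition state lie? The transition state is reached at 49% of the stretch of the path in which the bonds change. As for its position, the blind forecast that the transition state would be late does not hold: the four forming and breaking bonds have made 52% of their change in bond order at the transition state, on average: by that measure (under 40% early, over 60% late) it is central; where it lies on the way, in per cent of the stretch, is another measure.

How high is the climb? The calculation gives a 38.6 kcal/mol barrier at ωB97M-V/def2-TZVP//B3LYP-D3(BJ)/def2-SVP in the gas phase, in electronic energy, above the complex of the two partners. Beside it stands a 32.2 kcal/mol barrier at B3LYP-D3(BJ)/def2-SVP in the gas phase, in electronic energy, above the complex of the two partners. The blind forecast of 42.0 kcal/mol for the barrier in electronic energy above the complex of the two partners at B3LYP-D3(BJ)/def2-SVP in the gas phase was 9.8 kcal/mol too high.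

Do the two forming bonds change one after the other? Along the path H9-O2 and H3-C4 change together.

H9 has two bonds to watch. H9-O2 is half changed at 48% of the stretch of the path in which the bonds change, and O9-H9 is half changed at 48% of that stretch. The blind forecast that H9-O2 would change before O9-H9 along the path stays open: the calculation does not settle it.

I check H3 and H9 again, and the point at 98% of the stretch of the path in which the bonds change has an electronic energy at B3LYP-D3(BJ)/def2-SVP in the gas phase of 15.3 kcal/mol above the complex of the two partners, with 1.11 Å for H3-C4 (bond order 0.88), 0.98 Å for H9-O2 (0.78), 1.92 Å for H3-C3 (0.05), 1.68 Å for O9-H9 (0.09). From the point at 98% of that stretch the energy has 11.2 kcal/mol yet to fall to the minimum at the product end of the path. I write down a reaction energy of 4.1 kcal/mol at B3LYP-D3(BJ)/def2-SVP in the gas phase, in electronic energy, between the minima at the two ends of the path.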